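`C=CC[N+:1](=[CH2:2])[O-:9].CCC[CH:6]=[CH2:7]`

Note to self: the ring to watch is the one the reacting atoms form at the saddle point, five atoms, N1, C2, C7, C6 and O9, in the step `C=CC[N+:1](=[CH2:2])[O-:9].CCC[CH:6]=[CH2:7]>>C=CC[N:1]1[CH2:2][CH2:7][C@@H:6](CCC)[O:9]1`. As drawn, from left to right, this step is a 1,3-dipolar cycloaddition of a nitrone to an alkene.

Read the drawing. Two bonds form, C2-C7 and O9-C6. The left partner offers a three-atom unit, C2, N1 and O9, with the plus charge on N1, the minus charge on O9 and an allyl group on N1. The right partner offers C6, which bears the propyl group, and C7, a methylene end. C2-N1 drops to a single bond, and C7-C6 drops to a single bond too. The product is neutral, and its five-membered ring has N1 and O9 bonded to each other. The saddle point is exo, with propyl as the reference group.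

The saddle point and the minima on both sides were optimised at B3LYP-D3(BJ)/def2-SVP in gas phase; each further level here is a single point on those geometries. Open questions for later me: how high is the barrier at the optimisation level, what is the reaction energy, and how far do those numbers differ from level to level?

Unless something else is named, an energy here is an electronic energy at B3LYP-D3(BJ)/def2-SVP in the gas phase and a barrier is counted from the separated molecules. The optimisation level itself gives a 5.7 kcal/mol barrier at B3LYP-D3(BJ)/def2-SVP in the gas phase, in electronic energy, above the separated molecules. For the step from end to end, the calculation has a -33.6 kcal/mol reaction energy at B3LYP-D3(BJ)/def2-SVP in the gas phase, in electronic energy, between the separate, relaxed molecules of the two sides.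

Now another functional on the same basis set. What does the same saddle point come to? On those geometries the calculation returns an 8.1 kcal/mol barrier at ωB97X-D/def2-SVP//B3LYP-D3(BJ)/def2-SVP in the gas phase, in electronic energy, above the separated molecules. The step from end to end comes out as a -40.5 kcal/mol reaction energy at ωB97X-D/def2-SVP//B3LYP-D3(BJ)/def2-SVP in the gas phase, in electronic energy, between the separate, relaxed molecules of the two sides. From B3LYP-D3(BJ)/def2-SVP to ωB97X-D/def2-SVP//B3LYP-D3(BJ)/def2-SVP the barrier, counted from the separated molecules, rises by 2.4 kcal/mol; both barriers are in electronic energy in the gas phase.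

Next, that functional stays and the basis set changes. How high is the saddle point now? On the same geometries the result is a 10.6 kcal/mol barrier at ωB97X-D/6-311+G(d,p)//B3LYP-D3(BJ)/def2-SVP in the gas phase, in electronic energy, above the separated molecules. Beside it stands a -35.7 kcal/mol reaction energy at ωB97X-D/6-311+G(d,p)//B3LYP-D3(BJ)/def2-SVP in the gas phase, in electronic energy, between the separate, relaxed molecules of the two sides. From B3LYP-D3(BJ)/def2-SVP to ωB97X-D/6-311+G(d,p)//B3LYP-D3(BJ)/def2-SVP the barrier, counted from the separated molecules, rises by 4.9 kcal/mol; both barriers are in electronic energy in the gas phase.

Last, that basis set stays and the functional changes once more. Here the saddle point sits at a 9.7 kcal/mol barrier at M06-2X/6-311+G(d,p)//B3LYP-D3(BJ)/def2-SVP in the gas phase, in electronic energy, above the separated molecules. The two ends of the step are separated by a -37.9 kcal/mol reaction energy at M06-2X/6-311+G(d,p)//B3LYP-D3(BJ)/def2-SVP in the gas phase, in electronic energy, between the separate, relaxed molecules of the two sides. From B3LYP-D3(BJ)/def2-SVP to M06-2X/6-311+G(d,p)//B3LYP-D3(BJ)/def2-SVP the barrier, counted from the separated molecules, rises by 4.0 kcal/mol; both barriers are in electronic energy in the gas phase.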